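Which bonds are gone and which are new on the product side of the step `C[C@@H]1[C@@H]([N+](=O)[O-])[C@@H:7]2[N:1]=[N:9][C@@:2]1(C)[N:3]=[N:5]2>>C[C@@H]1[C@@H]([N+](=O)[O-])[CH:7]=[N:1][N:9]=[C:2]1C.[N:5]#[N:3]`? C2 carries a methyl group and C7 a hydrogen; the carbon bonded to C7 bears the nitro group, and the carbon bonded to C2 bears a second methyl group. As drawn, from left to right, this step is a retro-Diels-Alder loss of dinitrogen from the bicyclic adduct of an azine and an alkene.

The answer starts at the reactant, `C[C@@H]1[C@@H]([N+](=O)[O-])[C@H:7]2[N:5]=[N:3][C@:2]1(C)[N:9]=[N:1]2`. Its bridgeheads are C2 and C7, and three bridges of two atoms each link them: N9 and N1, joined by a double bond; N3 and N5, also joined by a double bond; and the two carbons that bear the nitro group and the methyl group named above. C2 is bonded to N9 and N3, and C7 to N1 and N5. Two bonds break: C2-N3 and N5-C7. No pair of atoms that stands apart in the reactant is bonded in the products. N3 and N5 make up the product dinitrogen, `[N:5]#[N:3]`. N3-N5 rises to a triple bond. The other product, `C[C:2]1=[N:9][N:1]=[CH:7][C@H]([N+](=O)[O-])[C@H]1C`, is a six-membered ring of C2, N9, N1, C7 and the two carbons of the remaining bridge. In this ring C2-N9 rises to a double bond, C7-N1 rises to a double bond, and N1-N9 drops to a single bond.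

One set of geometries, optimised at B3LYP-D3(BJ)/def2-SVP, serves both levels; the energies are electronic, in the gas phase; each reaction energy is taken between the separate, relaxed molecules of the two sides. At B3LYP-D3(BJ)/def2-SVP this step's reaction energy is -33.9 kcal/mol; at B3LYP-D3(BJ)/def2-TZVP it is -39.1 kcal/mol; the shift is -5.2 kcal/mol. Over 538 counted steps of this class, the shift has its median at -5.9 kcal/mol; -6.4 kcal/mol to -5.3 kcal/mol holds eight of ten; among those counted, this step lies over that span. With a further step of this class in hand, take 5.9 kcal/mol off its reaction energy at B3LYP-D3(BJ)/def2-SVP to estimate the one at B3LYP-D3(BJ)/def2-TZVP; the margin is 0.6 kcal/mol, that span's farthest reach from its median; it is the shift's spread that the margin measures: how near either level comes to the true value is another matter. This step by the rule: -33.9 kcal/mol less 5.9 kcal/mol comes to -39.8 kcal/mol, where B3LYP-D3(BJ)/def2-TZVP gives -39.1 kcal/mol, 0.7 kcal/mol away, outside the margin.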